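`C[C@H:5]1[CH:9]=[C:4](c2ccc(Cl)cc2)[CH2:1][C:6](=O)[O:7]1`

C5 carries a methyl group and one hydrogen atom and is the only stereogenic centre of the molecule. Its neighbour C9 carries one hydrogen atom and is joined by a double bond to C4, which bears a para-chlorophenyl group. C1 is a methylene carbon between C4 and the carbonyl carbon C6. C6 bears the carbonyl oxygen outside the ring and is also bonded to the ring oxygen O7, which links it to C5. The reactant, `C[C@H]1C=C(c2ccc(Cl)cc2)CC(=O)O1`, is a six-membered ring of five carbon atoms and one oxygen atom, with the ester group as part of the ring and one carbon-carbon double bond. With its atoms labelled, the same molecule is `C[C@H:5]1[CH:9]=[C:4](c2ccc(Cl)cc2)[CH2:1][C:6](=O)[O:7]1`.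

The whole step is `C[C@H:5]1[CH:9]=[C:4](c2ccc(Cl)cc2)[CH2:1][C:6](=O)[O:7]1>>C/[CH:5]=[CH:9]/[C:4](c1ccc(Cl)cc1)=[CH2:1].O=[C:6]=[O:7]`: one molecule gives two. The ring opens at two single bonds: C1-C6 breaks and C5-O7 breaks. All the other changes lie at bonds already present in the reactant. C1-C4 rises to a double bond, C9-C5 rises to a double bond, and C4-C9, the double bond of the reactant, drops to a single bond. O7-C6 rises to a double bond, so C6, O7 and the carbonyl oxygen leave as carbon dioxide, `O=C=O`.

The four carbons that remain form the diene `C=C(/C=C/C)c1ccc(Cl)cc1`, labelled `C/[CH:5]=[CH:9]/[C:4](c1ccc(Cl)cc1)=[CH2:1]`, a chain that runs C1, C4, C9, C5. C1 is its terminal methylene group. The para-chlorophenyl group stays on C4, an inner carbon of the diene, and C9 keeps its hydrogen atom. The methyl group stays on C5 at the other end of the chain, where it is drawn opposite C4 across the double bond. C5 itself is no longer a stereogenic centre.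

As drawn, this reaction is a retro-hetero-Diels-Alder loss of carbon dioxide from a 3,6-dihydro-2-pyranone to a diene; a card of that class is counted over 53 such reactions that we have computed ourselves, each with a path that joins its two ends; all of them are computed here along the path that forms the new stereogenic double bond in the (E) form, and start from a 3,6-dihydro-2-pyranone with groups at position 6 and on the double bond. At ωB97M-V/def2-TZVP//B3LYP-D3(BJ)/def2-SVP in the gas phase, all energies are electronic; a barrier counts from the minimum at the reactant end of the path. On the card the middle eight tenths of the barriers run from 36.3 kcal/mol to 50.2 kcal/mol, around a median of 40.6 kcal/mol. Tried on its own members, each left out in turn, the median of the others misses the calculated barrier by 4.9 kcal/mol on the mean; 21% of these estimates lie within two kcal/mol. Made without this reaction, the estimate is 40.7 kcal/mol. Its calculated barrier is 37.5 kcal/mol. This barrier lies inside the span in which eight of ten of the card's barriers lie. The estimate missed by 3.2 kcal/mol, too high; that is smaller than the card's mean error of 4.9 kcal/mol. At the saddle point, for C1-C6 the card's middle eight tenths run from 1.69 Å to 1.81 Å, the card's estimate is 1.74 Å, the calculated length 1.69 Å; for C5-O7 the card's middle eight tenths run from 2.20 Å to 2.26 Å, the card's estimate is 2.23 Å, the calculated length 2.25 Å. As judged by how far its bonds have changed, the saddle point is central.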